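Notes to self on the trifluoromethyl diene plus nitrosomethane case. The forecaster thought at once of a hetero Diels-Alder closure when it saw the structures. It reasoned that the two ends of the nitroso group are different heteroatoms, so the two new bonds should be unequally advanced at the saddle point. In the forecaster's view the nitrogen carries the larger lobe of the empty orbital and would engage the diene end first, so the carbon-nitrogen distance should be the shorter of the two. The forecaster expected the oxygen end to be pulled along all the same, so the carbon-oxygen distance should be only somewhat longer. On the barrier, the forecaster argued that the trifluoromethyl group would take electron density out of the diene and should push the barrier up a bit. It reasoned too that the nitrogen-oxygen double bond would be weak and that the reaction should release a lot of energy, so the barrier was expected to stay low. From that same argument the forecaster concluded that the transition state should come early, with both new bonds still long.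

Now what can be read straight off the drawing. The whole reaction is `FC(F)(F)[C:9]([CH:5]=[CH2:4])=[CH2:8].C[N:2]=[O:1]>>C[N:2]1[CH2:8][C:9](C(F)(F)F)=[CH:5][CH2:4][O:1]1`. To fix the names, partner A is `[CH2:4]=[CH:5][C:9](=[CH2:8])C(F)(F)F`, which bears C4, C5, C8 and C9, and partner B is `C[N:2]=[O:1]`, which bears O1 and N2. The trifluoromethyl group stands on C9, and the methyl group stands on N2. C8-N2 forms and C4-O1 forms, which closes a ring of six atoms in the product `C[N:2]1[CH2:8][C:9](C(F)(F)F)=[CH:5][CH2:4][O:1]1`. C9-C5 rises to a double bond. C8-C9 drops to a single bond, C5-C4 drops to a single bond, and N2-O1 drops to a single bond. The saddle point located is the endo one, and its reacting atoms make a ring of six.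

Geometry comes next, one bond at a time. The optimised saddle point has C8-N2 measuring 1.95 Å at the transition state, against C8-N2 measuring 1.45 Å at the product end of the path. For this bond, the blind forecast of 2.05 Å for C8-N2 at the transition state came out 0.10 Å too long, which counts as a hit. The oxygen end is the other thing to check, and there the structure shows C4-O1 measuring 2.67 Å, against C4-O1 measuring 1.42 Å at the product end of the path. The blind forecast of 2.25 Å for C4-O1 at the transition state came out 0.42 Å too short.

The motion at the saddle point is worth a line for later. The structure has a single imaginary frequency of 359i cm-1, and of the stretching of the two forming bonds in the imaginary mode, C8-N2 makes up 98%. On the shape of the whole path, the path runs in two stages through a single transition state, with no minimum between them.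

How far have the bonds come? A convention before anything else: by bond order is meant the Wiberg bond order in the IAO basis, by charge the IAO charge, at B3LYP-D3(BJ)/def2-SVP. With that fixed, the bond order of C8-N2 at the transition state, 0.43, is larger than that of C4-O1, 0.12. In terms of progress, C8-N2 stands at 42% of its change in bond order at the transition state, while C4-O1 stands at 12% of its change in bond order. For the pair, the two forming bonds have made 27% of their change in bond order on average. The bonds of the old pi system can be noted alongside: the calculation has C8-C9 with a bond order of 1.40, C5-C4 with a bond order of 1.74 and N2-O1 with a bond order of 1.66. As to where the saddle point sits on the coordinate, the blind forecast that the transition state would be early holds: this is an early transition state.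

Now the energies. Their convention, stated once: energies are given in electronic energy at PBE0-D3(BJ)/def2-SVP//B3LYP-D3(BJ)/def2-SVP in the gas phase, unless something else is named, and a barrier is counted from the separated molecules. The overall change is a -47.3 kcal/mol reaction energy in electronic energy between the separate, relaxed molecules of the two sides at PBE0-D3(BJ)/def2-SVP//B3LYP-D3(BJ)/def2-SVP in the gas phase. Splitting the climb into its parts at the geometry level, the 9.6 kcal/mol of electronic energy to distort partner A, the 1.8 kcal/mol of electronic energy to distort partner B and the electronic interaction energy of -10.6 kcal/mol between them add up to the barrier of 0.8 kcal/mol in electronic energy above the separated molecules at B3LYP-D3(BJ)/def2-SVP in the gas phase. The split between the two molecules is worth remembering: the electronic distortion energy of partner A at B3LYP-D3(BJ)/def2-SVP in the gas phase, 9.6 kcal/mol, is larger than that of partner B, 1.8 kcal/mol. The single-point energy on that same geometry yields a barrier of 0.2 kcal/mol in electronic energy above the separated molecules at PBE0-D3(BJ)/def2-SVP//B3LYP-D3(BJ)/def2-SVP in the gas phase. Against that number, the blind forecast of 13.0 kcal/mol for the barrier in electronic energy above the separated molecules at PBE0-D3(BJ)/def2-SVP//B3LYP-D3(BJ)/def2-SVP in the gas phase came out 12.8 kcal/mol too high. With the geometries unchanged, a better level, ωB97M-V/def2-TZVP, gives this step a barrier of 10.2 kcal/mol and a reaction energy of -38.2 kcal/mol.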